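`COC(=O)[C:8](C(C)=O)=[N+:1]=[N-:7].c1cc([C:4]#[CH:9])ccn1`

Look at the ring of five reacting atoms at the saddle point, C8, N1, N7, C9 and C4, and read it off the reaction as drawn: `COC(=O)[C:8](C(C)=O)=[N+:1]=[N-:7].c1cc([C:4]#[CH:9])ccn1>>COC(=O)[C@@:8]1(C(C)=O)[N:1]=[N:7][CH:9]=[C:4]1c1ccncc1`. As drawn, from left to right, this step is a 1,3-dipolar cycloaddition of a diazo compound to an alkyne.

What can you see in those structures? C8 carries the ester group and the acetyl group and is bonded to N1, and N1 is bonded to N7. In the alkyne, C4 bears the pyridine ring and C9 bears a hydrogen. Which bonds must form? Two of them: C8-C4 forms and N7-C9 forms. C8-N1 drops to a single bond, and the product draws C4-C9 as a double bond.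

The saddle point and the minima on both sides were optimised at B3LYP-D3(BJ)/def2-SVP. Every other level you meet here is a single point on those structures. So what is open? How high is the barrier at each level? How far apart do the values stand? And what reaction energy comes with each?

One convention to start with: unless something else is named, barriers are counted from the separated molecules and given in electronic energy, in the gas phase, at B3LYP-D3(BJ)/def2-SVP. The calculation gives the optimised saddle point a barrier that comes to 18.9 kcal/mol above the separated molecules, in electronic energy at B3LYP-D3(BJ)/def2-SVP in the gas phase. Now keep that basis set and change the functional: this single point has a barrier that comes to 18.7 kcal/mol above the separated molecules, in electronic energy at PBE0-D3(BJ)/def2-SVP//B3LYP-D3(BJ)/def2-SVP in the gas phase. What about a second basis set? Here you find a barrier that comes to 23.2 kcal/mol above the separated molecules, in electronic energy at M06-2X/6-31G(d)//B3LYP-D3(BJ)/def2-SVP in the gas phase. A third basis set comes with three levels in turn. The first of them has a barrier that comes to 23.4 kcal/mol above the separated molecules, in electronic energy at B3LYP-D3(BJ)/def2-TZVP//B3LYP-D3(BJ)/def2-SVP in the gas phase. The next has a barrier that comes to 28.4 kcal/mol above the separated molecules, in electronic energy at M06-2X/def2-TZVP//B3LYP-D3(BJ)/def2-SVP in the gas phase. The third of them has a barrier that comes to 25.7 kcal/mol above the separated molecules, in electronic energy at ωB97M-V/def2-TZVP//B3LYP-D3(BJ)/def2-SVP in the gas phase.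

Now the product side, in the same order. Here you have a reaction energy that comes to -39.5 kcal/mol between the separate, relaxed molecules of the two sides, in electronic energy at B3LYP-D3(BJ)/def2-SVP in the gas phase, and beside it a reaction energy that comes to -47.2 kcal/mol between the separate, relaxed molecules of the two sides, in electronic energy at PBE0-D3(BJ)/def2-SVP//B3LYP-D3(BJ)/def2-SVP in the gas phase. Next comes a reaction energy that comes to -42.2 kcal/mol between the separate, relaxed molecules of the two sides, in electronic energy at M06-2X/6-31G(d)//B3LYP-D3(BJ)/def2-SVP in the gas phase. Then you have a reaction energy that comes to -31.9 kcal/mol between the separate, relaxed molecules of the two sides, in electronic energy at B3LYP-D3(BJ)/def2-TZVP//B3LYP-D3(BJ)/def2-SVP in the gas phase, and then a reaction energy that comes to -33.3 kcal/mol between the separate, relaxed molecules of the two sides, in electronic energy at M06-2X/def2-TZVP//B3LYP-D3(BJ)/def2-SVP in the gas phase. The list closes with a reaction energy that comes to -39.3 kcal/mol between the separate, relaxed molecules of the two sides, in electronic energy at ωB97M-V/def2-TZVP//B3LYP-D3(BJ)/def2-SVP in the gas phase.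

Back to the barrier: how far does each level stand from the level of the geometry? Take the levels in the order you have just heard. With B3LYP-D3(BJ)/def2-SVP as the reference, PBE0-D3(BJ)/def2-SVP//B3LYP-D3(BJ)/def2-SVP moves the barrier, counted from the separated molecules, by no more than 0.2 kcal/mol, in electronic energy in the gas phase: the two values count as about the same. And the second basis set? Here, with B3LYP-D3(BJ)/def2-SVP as the reference, M06-2X/6-31G(d)//B3LYP-D3(BJ)/def2-SVP gives a barrier, counted from the separated molecules, that is 4.3 kcal/mol higher, in electronic energy in the gas phase. And the third? Its first level comes out like this: with B3LYP-D3(BJ)/def2-SVP as the reference, B3LYP-D3(BJ)/def2-TZVP//B3LYP-D3(BJ)/def2-SVP gives a barrier, counted from the separated molecules, that is 4.5 kcal/mol higher, in electronic energy in the gas phase. For its next level, with B3LYP-D3(BJ)/def2-SVP as the reference, M06-2X/def2-TZVP//B3LYP-D3(BJ)/def2-SVP gives a barrier, counted from the separated molecules, that is 9.5 kcal/mol higher, in electronic energy in the gas phase. And for the remaining one, with B3LYP-D3(BJ)/def2-SVP as the reference, ωB97M-V/def2-TZVP//B3LYP-D3(BJ)/def2-SVP gives a barrier, counted from the separated molecules, that is 6.8 kcal/mol higher, in electronic energy in the gas phase.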